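On the left of `C[C:3](=[O:9])[O:4][CH2:7][C@H:1](C)C(F)(F)F>>C[C:3]([OH:9])=[O:4].C[C:1](C(F)(F)F)=[CH2:7]`, C1 carries a methyl group, a trifluoromethyl group and H1, and it is joined to the methylene carbon C7, which carries the ester oxygen O4. As drawn, from left to right, this step is an ester pyrolysis (syn elimination of an acid from a carboxylic or carbonic ester). The reactant `C[C:3](=[O:9])[O:4][CH2:7][C@H:1](C)C(F)(F)F` is an acetate ester, with the carbonyl carbon C3 bonded to O4, to the carbonyl oxygen O9 and to a methyl group. C1 bears four different groups and is a stereocentre as drawn; on the product side that stereocentre is gone. The product side holds two separate molecules. One is acetic acid, `C[C:3](=[O:4])[OH:9]`, and the other is the alkene `[CH2:7]=[C:1](C)C(F)(F)F`, whose doubly bonded carbons are C1 and C7. H1 passes from C1 to O9: the H1-O9 bond is new on the product side, and the C1-H1 bond breaks. The C7-O4 bond breaks as well. C1-C7 rises to a double bond. O4-C3 rises to a double bond, and C3-O9 drops to a single bond. O4 is the carbonyl oxygen of the acid, and O9 is its hydroxyl oxygen. At the transition state the reacting atoms form a ring of six atoms. Both levels are run on one set of geometries, from B3LYP-D3(BJ)/def2-SVP; a reaction energy is the difference between the separate, relaxed molecules of the two sides; the energies are electronic, in the gas phase. This step's reaction energy reads 20.4 kcal/mol at B3LYP-D3(BJ)/def2-SVP and 14.1 kcal/mol at B3LYP-D3(BJ)/def2-TZVP: the reaction energy shifts by -6.3 kcal/mol. For this class (220 counted steps), the shift has its median at -5.3 kcal/mol; -6.3 kcal/mol to -4.7 kcal/mol holds eight of ten; among those counted, this step lies at the lower end of that span. On a further step of the class, the reaction energy at B3LYP-D3(BJ)/def2-TZVP is estimated as the one at B3LYP-D3(BJ)/def2-SVP less 5.3 kcal/mol, with a margin of 1.0 kcal/mol (how far the span above reaches from its median); that margin is on the change of level alone. On this step: 20.4 kcal/mol less 5.3 kcal/mol gives 15.1 kcal/mol; the value computed at B3LYP-D3(BJ)/def2-TZVP is 14.1 kcal/mol, 1.0 kcal/mol away, inside the margin.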